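`COC(=O)O[CH:7]=[CH2:9].Fc1ccc([C:4](=[O:10])[O:6][OH:2])cc1>>COC(=O)O[C@@H:7]1[CH2:9][O:2]1.Fc1ccc([C:4]([OH:10])=[O:6])cc1`

`[CH2:9]=[CH2:7].Fc1ccc([C:4](=[O:10])[O:6][OH:2])cc1>>[CH2:9]1[CH2:7][O:2]1.Fc1ccc([C:4]([OH:10])=[O:6])cc1`

The pair shown is made of two reactions of a single class: from left to right as drawn, an epoxidation of an alkene by a peracid (the Prilezhaev reaction) each time.

Both reactions have the same oxidant on the left-hand side: a peracid whose para-fluorophenyl ring bears C4, with O10 doubly bonded to C4 and the chain O6, O2, H2 running from it. Both also have para-fluorobenzoic acid on the right-hand side. The alkene on the left-hand side supplies C7 and C9, and the right-hand side holds these two carbons in an epoxide, a three-membered ring of C7, C9 and O2. Three bonds stand on the right-hand side that are absent on the left: C9-O2 and C7-O2, which close the ring, and H2-O10, which makes O10 the hydroxyl oxygen of the acid. Two bonds are gone: O2-H2 and O2-O6. C9-C7 drops to a single bond, O6-C4 rises to a double bond, and C4-O10 drops to a single bond. The one changed group sits on C7, an atom whose bonds change, on each side of the reaction. In the methoxycarbonyloxy member, C7 bears the methoxycarbonyloxy group through that group's ether oxygen, first on the alkene and then on the epoxide ring. In the hydrogen member, C7 bears a hydrogen in that position, so the alkene is ethene and the epoxide is ethylene oxide.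

In the solvent model no structure is relaxed again: reactants and products stand as optimised in the gas phase; only the medium changes; the reaction energies stay electronic and at B3LYP-D3(BJ)/def2-SVP; reaction energies are ranked with their signs, the more negative being the lower, and not ranked at 1.0 kcal/mol or less apart; both reaction energies are defined alike: the difference between the separate, relaxed molecules of the two sides, with the left-hand side subtracted.

In the gas phase the methoxycarbonyloxy member shows a reaction energy of -49.0 kcal/mol, the hydrogen member one of -47.1 kcal/mol, so that the methoxycarbonyloxy member lies 1.9 kcal/mol lower.

In a conductor-like polarizable continuum model of toluene the reaction energy of the methoxycarbonyloxy member is -50.7 kcal/mol and that of the hydrogen member -48.7 kcal/mol; the methoxycarbonyloxy member's reaction energy is the lower of the two, by 2.0 kcal/mol.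

The difference, the hydrogen member's reaction energy less the methoxycarbonyloxy member's, is itself a reaction energy: that of a formal exchange, the hydrogen member's reaction run forwards and the methoxycarbonyloxy member's run backwards.

Putting the conductor-like model of toluene in place of the gas phase shifts the methoxycarbonyloxy member's reaction energy by -1.7 kcal/mol and the hydrogen member's by -1.6 kcal/mol: the difference goes from +1.9 kcal/mol to +2.0 kcal/mol, a change of 0.1 kcal/mol.

In this class, where 570 pairs of 412 reactions are counted, by size, reaction energies shift by 1.5 kcal/mol in the median and differences change by 0.2 kcal/mol; eight in ten differences change by no more than 0.5 kcal/mol; ranking is possible in the gas phase for 314 pairs: in the conductor-like model of toluene the ranking comes out the same in 302, opposite in none, too close to call in 12; this pair is part of that count.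

For one more pair from the class, take the difference in the conductor-like model of toluene to be its value in the gas phase: within 0.5 kcal/mol of that value eight times out of ten; in 302 of the 314 ranked pairs the lower member stays the same; for a single reaction energy the median shift is 1.5 kcal/mol, two times the difference's 0.2 kcal/mol or more; whether the continuum model is right in itself, these counts do not say.

The rule, applied to this pair, misses by 0.1 kcal/mol, within the 0.5 kcal/mol allowed; the ranking is the same both times: the methoxycarbonyloxy member lies lower in the gas phase and in the conductor-like model of toluene.

How often such an estimate holds was counted on some computed cases of the class; for further cases it may hold less often.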